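`Fc1cccc(C[N+:6]([B-:8](F)(F)[CH2:4][CH:1]=[CH2:2])=[CH2:3])c1`

C2-C3 and C4-B8 are the two bonds at stake in this reaction: `Fc1cccc(C[N+:6]([B-:8](F)(F)[CH2:4][CH:1]=[CH2:2])=[CH2:3])c1>>Fc1cccc(C[N:6]([B:8](F)F)[CH2:3][CH2:2][CH:1]=[CH2:4])c1`.

As drawn, from left to right, this step is a transfer of the allyl group from boron to the imine carbon within the adduct of an allylborane with an imine, over a ring of six, giving an aminoborane.

What does the reactant hold at its reacting atoms? It is one molecule with two formal charges on neighbouring atoms: a plus on N6 and a minus on B8. B8 has four bonds, to N6, to C4 and to two fluorines. N6 has a double bond to C3, a single bond to B8 and a single bond to a methylene group, and that methylene is attached to a benzene ring with a fluorine meta to it. C3 is a methylene end. C4 is a methylene group bonded to C1, and C1, with one hydrogen, has a double bond to C2, a methylene end.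

What does the product hold there? It is one molecule with no formal charge on N6 or B8. B8 has three bonds. A four-carbon chain now stands on N6 and runs C3, C2, C1, C4, with two methylene groups at C3 and C2 and a double bond between C1 and C4.

Which bonds change, and how? C2-C3 forms, and C4-B8 breaks. C1-C4 rises to a double bond. C2-C1 drops to a single bond, and N6-C3 drops to a single bond as well.

What shape do the reacting atoms take at the saddle point? C2, C3, N6, B8, C4 and C1 form a ring of six atoms there, in a chair.

No structure was relaxed in a solvent model: each such model acts on the gas-phase geometries as they are; every barrier here is an electronic energy at B3LYP-D3(BJ)/def2-SVP; every barrier is taken from the reactant at its lowest located minimum.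

For this step the calculation gives a barrier of 5.1 kcal/mol in the gas phase and of 6.7 kcal/mol in a conductor-like polarizable continuum model of acetonitrile: the change of medium shifts the barrier by +1.6 kcal/mol.

Looking at all 192 counted steps of this class, a median shift of +2.0 kcal/mol is found, and a span of +1.1 kcal/mol to +3.1 kcal/mol for eight of ten; this step is one of the counted; it lies within that span.

If a further step of this class is in question, the class's rule gives that step's barrier in the conductor-like model of acetonitrile as the one in the gas phase plus 2.0 kcal/mol, in most cases within 1.1 kcal/mol, the farthest that the span runs from its median; the margin is on the shift alone, not on how true the continuum model is; at 1.1 kcal/mol the margin is over half of the median's 2.0 kcal/mol: the rule says which way the barrier shifts rather than how far.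

This step's barrier by the rule is 5.1 kcal/mol plus 2.0 kcal/mol, which is 7.1 kcal/mol; the barrier computed in the conductor-like model of acetonitrile is 6.7 kcal/mol, and that leaves 0.4 kcal/mol, inside the margin; without the 2.0 kcal/mol of the rule the gap is 1.6 kcal/mol.

How often such an estimate holds was counted on some computed cases of the class; for further cases it may hold less often.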